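`CO[B:4](OC)[C@H:6]1[CH:5]=[CH:8][CH:2]=[C:9]1Cl>>CO[B:4](OC)[C:9]1(Cl)[CH:6]=[CH:5][CH:8]=[CH:2]1`

`CO[B:4](OC)[C@H:6]1[CH:5]=[CH:8][CH:2]=[C:9]1c1ccncc1>>CO[B:4](OC)[C:9]1(c2ccncc2)[CH:6]=[CH:5][CH:8]=[CH:2]1`

Read from left to right, both reactions drawn here are of one class: each is a [1,5]-sigmatropic shift of a boryl group around a cyclopentadiene ring.

Both reactions start from the same frame: a five-membered carbon ring made up of C6, C5, C8, C2 and C9, with double bonds between C5 and C8 and between C2 and C9. C6 is the one saturated ring carbon. It holds a hydrogen and the boron atom B4, and B4 carries two methoxy groups. In the chloro member and the 4-pyridyl member alike, B4-C9 forms and B4-C6 breaks, so the boron group passes from C6 to its ring neighbour C9. Inside the ring, C9-C2 drops to a single bond, C8-C5 drops to a single bond, C6-C5 rises to a double bond and C2-C8 rises to a double bond. The one group that differs is the group on C9: a chlorine atom in the chloro member, and in the 4-pyridyl member a pyridine ring joined through the carbon opposite its nitrogen. This group sits directly on a reacting atom, the carbon that takes up boron, and that carbon is next to C6, the carbon that gives boron up. Each product is again a cyclopentadiene, now with C9 as its saturated carbon, holding the boron group and the varied group on one atom, while C6 keeps its hydrogen.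

A barrier means, for both members, the height above the reactant at its lowest located minimum; the level and the medium stay the same throughout: B3LYP-D3(BJ)/def2-SVP, in the gas phase; both kinds of energy are computed on one set of geometries, optimised at B3LYP-D3(BJ)/def2-SVP, with the harmonic frequencies from there; two barriers that lie 1.0 kcal/mol or less apart count as too close to call; 298.15 K and 1 atm, ideal gas, are the conditions of the free energies.

The barriers in electronic energy are 20.3 kcal/mol for the chloro member and 21.9 kcal/mol for the 4-pyridyl member: the chloro member has the lower barrier, by 1.6 kcal/mol.

In free energy the barrier is 19.9 kcal/mol for the chloro member and 21.5 kcal/mol for the 4-pyridyl member: the chloro member has the lower barrier, by 1.6 kcal/mol.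

With the change of the kind of energy the chloro member's barrier moves by -0.4 kcal/mol and the 4-pyridyl member's by -0.4 kcal/mol: taken as the 4-pyridyl member's barrier less the chloro member's, the gap is +1.6 kcal/mol before the change and after, the same to the tenth.

With 71 pairs of 53 reactions of this class counted, by size, the median move is 0.6 kcal/mol for a barrier and 0.3 kcal/mol for a gap, and eight gaps of ten move by 0.7 kcal/mol or less; where the gap is called in electronic energy, in 45 pairs, the order holds in free energy in 36, turns in none and is too close to call in 9; this pair is among those counted.

If a further pair of this class is in question, the gap in free energy is usually found within 0.7 kcal/mol of the gap in electronic energy; against a gap's 0.3 kcal/mol, a barrier's own median move is 0.6 kcal/mol: twice as much or more; these numbers leave aside how near the harmonic treatment comes to the truth.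

The gap of this pair moves by 0.0 kcal/mol, which lies within the 0.7 kcal/mol that covers eight cases of ten; the chloro member has the lower barrier in electronic energy and in free energy alike: the order holds.

How often such an estimate holds was counted on some computed cases of the class; for further cases it may hold less often.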